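`CC(=O)/[CH:8]=[N+:4](/C)[O-:1].CC/[CH:7]=[CH:5]/C=O`

The step followed here makes two bonds, C8-C5 and O1-C7, in `CC(=O)/[CH:8]=[N+:4](/C)[O-:1].CC/[CH:7]=[CH:5]/C=O>>CC[C@H:7]1[O:1][N:4](C)[C@@H:8](C(C)=O)[C@@H:5]1C=O`. As drawn, from left to right, this step is a 1,3-dipolar cycloaddition of a nitrone to an alkene.

In the left-hand molecule, C8 carries an acetyl group and a hydrogen and is double-bonded to N4. N4 also holds a methyl group and O1, with the formal positive charge on N4 and the formal negative charge on O1. In the right-hand molecule, C5 and C7 are joined by a double bond; C7 carries an ethyl group and C5 a formyl group. C8 bonds to C5 and O1 bonds to C7, so a ring of five atoms closes in the product: O1, N4, C8, C5 and C7. C8-N4 drops to a single bond, and C5-C7 drops to a single bond. N4 and O1 are bonded on both sides of the arrow, so the product ring holds them as neighbours, and the formal charges are gone from the neutral product as drawn. The ring carries the acetyl group on C8, the formyl group on C5, the ethyl group on C7 and the methyl group on N4. The acetyl and formyl carbonyl groups stand outside the ring. Each of C5, C7 and C8 keeps one hydrogen, and the product as drawn has defined configurations at all three. The path followed here has an endo transition state, with the formyl group as the reference group for that word.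

Two conventions hold from here on. Unless the sentence names something else, read every energy as electronic energy at B3LYP-D3(BJ)/def2-SVP in the gas phase and every barrier as measured from the complex of the two partners. The bond orders are of Wiberg's kind, in the IAO basis. The path has a single stage.

The atoms to look at along the path are the two pairs that have to meet, O1 with C7 and C8 with C5: at 1% of the stretch of the path in which the bonds change, the electronic energy at B3LYP-D3(BJ)/def2-SVP in the gas phase is 3.9 kcal/mol above the complex of the two partners, with C8-C5 at 2.87 Å (bond order 0.03), O1-C7 at 2.45 Å (0.08). Look again at C8 with C5 and O1 with C7: at 51% of that stretch the energy is 13.4 kcal/mol, with C8-C5 at 2.33 Å (bond order 0.27), O1-C7 at 1.90 Å (0.45). The path goes on beyond the point at 51% of that stretch: the energy there is still 25.6 kcal/mol above the minimum at the product end of the path. The step has a reaction energy that comes to -12.2 kcal/mol in electronic energy between the minima at the two ends of the path at B3LYP-D3(BJ)/def2-SVP in the gas phase.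

Where does the transition state lie? The transition state is reached at 54% of the stretch of the path in which the bonds change. How high does it stand? The calculation gives a barrier that comes to 13.5 kcal/mol in electronic energy above the complex of the two partners at B3LYP-D3(BJ)/def2-SVP in the gas phase, and right beside it stands a barrier that comes to 14.5 kcal/mol in electronic energy above the complex of the two partners at ωB97M-V/def2-TZVP//B3LYP-D3(BJ)/def2-SVP in the gas phase. Is this transition state early, central or late? Early or late is judged here by the bond orders: on average the two forming bonds have come 43% of their way at the transition state (early under 40%, late over 60%), which makes it central; the place on the way, in per cent of the stretch, is a second measure. This step's reaction energy is better taken from ωB97M-V/def2-TZVP, which on the same geometries gives -21.7 kcal/mol.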